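Student: What has to happen to the bonds when this anion moves an ethyl group from one carbon to its neighbour?

Tutor: The bonds to be made and broken stand in the drawing, `CC[C:4]([CH2:1]C)([O-:2])[C:7](C(F)(F)F)=[O:5]>>CC[C:4](=[O:2])[C@@:7](C(F)(F)F)([CH2:1]C)[O-:5]`: C1-C7 forms and C4-C1 breaks.

As drawn, from left to right, this step is an alpha-ketol rearrangement of an alkoxide, a carbon group passing from the carbinol carbon to the carbonyl carbon.

Take the left side atom by atom. C4 carries the negatively charged O2 and two ethyl groups, and C1 is the methylene end of the ethyl group that moves. C7 is bonded to C4, carries the trifluoromethyl group and is double-bonded to O5.

On the right side C1 stands on C7, which now carries the trifluoromethyl group and the negatively charged O5. C4 keeps its other ethyl group and stays bonded to C7. O2-C4 rises to a double bond, and C7-O5 drops to a single bond. The formal charge has therefore passed from O2 to O5. C4 and C7 are neighbours on both sides, so C1 passes between two atoms that are directly joined.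

Now we walk along the path from the reactant end, and two terms need fixing. What follows is electronic energy at B3LYP-D3(BJ)/ma-def2-SVP (with p functions on hydrogen) in a conductor-like polarizable continuum model of water, with each barrier counted from the minimum at the reactant end of the path, wherever nothing else is named; the geometries were optimised in that medium too. By bond order is meant the Wiberg bond order in the IAO basis, by charge the IAO charge.

Where does the transition state lie? 46% of the stretch of the path in which the bonds change lies before the transition state. In the calculation, with the eye on C1 and its two neighbours, the point at 46% of the stretch of the path in which the bonds change has an electronic energy at B3LYP-D3(BJ)/ma-def2-SVP (with p functions on hydrogen) in a conductor-like polarizable continuum model of water of 14.3 kcal/mol above the minimum at the reactant end of the path, with 2.23 Å for C1-C7 (bond order 0.27), 2.06 Å for C4-C1 (0.42).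

How far have the two bonds come at that transition state? The two forming and breaking bonds have made 43% of their change in bond order at the transition state, on average: by that measure (under 40% early, over 60% late) it is central; where it lies on the way, in per cent of the stretch, is another measure.

How high is the barrier? The path gives a barrier that comes to 14.3 kcal/mol above the minimum at the reactant end of the path, in electronic energy at B3LYP-D3(BJ)/ma-def2-SVP (with p functions on hydrogen) in a conductor-like polarizable continuum model of water. Beside it stands a barrier that comes to 17.5 kcal/mol above the minimum at the reactant end of the path, in electronic energy at ωB97M-V/def2-TZVP//B3LYP-D3(BJ)/ma-def2-SVP (with p functions on hydrogen) in a conductor-like polarizable continuum model of water.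

Do the two bonds change together or one after the other? Along the path C1-C7 lags behind C4-C1. The path has a single stage.

And where does each of them reach its midpoint? C4-C1 is half changed at 42% of the stretch of the path in which the bonds change, and C1-C7 is half changed at 62% of that stretch.

Then, with the eye on C1 and both its neighbours once more, the point at 97% of the stretch of the path in which the bonds change has an electronic energy at B3LYP-D3(BJ)/ma-def2-SVP (with p functions on hydrogen) in a conductor-like polarizable continuum model of water of 3.5 kcal/mol below the minimum at the reactant end of the path, with 1.66 Å for C1-C7 (bond order 0.84), 2.33 Å for C4-C1 (0.04).

The point at 97% of that stretch is not the path's end: its energy stands 8.3 kcal/mol above the minimum at the product end of the path. The calculation gives a -11.8 kcal/mol reaction energy between the minima at the two ends of the path, in electronic energy at B3LYP-D3(BJ)/ma-def2-SVP (with p functions on hydrogen) in a conductor-like polarizable continuum model of water.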